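Which bonds have to be made and broken in `C=[C:5](N)/[C:9]([OH:2])=[CH:3]/C(=O)O>>[H]/[O+:2]=[C-:9]\[CH:3](C(=O)O)[C:5](=C)N`?

C5-C3 has to be made and C9-C5 has to be broken. The bonds that change in this step: a carbon-carbon bond forms, a carbon-carbon bond breaks, a carbon-oxygen single bond becomes a double bond and a carbon-carbon double bond becomes a single bond; the members of its class, steps that start from one molecule, drawn from a public data set and recomputed here, share this pattern. Membership goes by the changing bonds and by which of them share an atom, not by what else the molecule bears; the largest member has 10 non-hydrogen atoms.

The reactant holds no ring. Its carbon C5 bears an amino group, a methylene end joined to it by a double bond, and a single bond to C9. C9 bears the hydroxyl group with oxygen O2 and stands in a double bond to C3. C3 bears one hydrogen and a carboxylic acid group. In the step C5 passes from C9 to the neighbouring carbon C3, carrying its amino group and methylene end with it. C9-O2 rises to a double bond, and C9-C3 drops to a single bond. At the saddle point three of the four labelled atoms form a ring, and the other labelled atom lies outside it. New in the product is the bond from C3 to C5: C3 now has four single bonds, to its hydrogen, the acid carbon, C9 and C5. C9 now has two neighbours, C3 and O2, and a formal negative charge. O2, doubly bonded to C9 and bearing a hydrogen, carries a formal positive charge.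

In this class one molecule passes through the saddle point; its barriers here are measured from the minimum at the reactant end of the path, at B3LYP-D3(BJ)/def2-SVP, on that level's own geometries and harmonic frequencies, the gas ideal at 1 atm, 298.15 K. Three terms lead from the electronic barrier to the free energy of activation: zero-point energy, thermal enthalpy, and minus the temperature times the entropy, each as a change. In free energy the barrier of this step reads 80.7 kcal/mol, in electronic energy 82.9 kcal/mol: they differ by the correction, -2.2 kcal/mol. 65 steps of the class are counted: their median correction is -1.3 kcal/mol, and four of five run from -2.2 kcal/mol to -0.6 kcal/mol; this step's correction lies at the lower end of that range. Taking 1.3 kcal/mol off the electronic barrier of each of these steps gave the one in free energy to within 0.9 kcal/mol in at least four cases in five: the margin to keep. 82.9 kcal/mol less 1.3 kcal/mol leaves 81.6 kcal/mol; computed: 80.7 kcal/mol; the gap, 0.9 kcal/mol, lies inside the margin.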